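`C[C:2](C)=[C:8](N)/[N:3]=[CH:6]/C`

Bonds to track in this step, by atom label: C2-C6, C8-C2, C8-N3 and C6-N3, all of them in `C[C:2](C)=[C:8](N)/[N:3]=[CH:6]/C>>C[C:2]1(C)[C:8](N)=[N:3][CH:6]1C`. A class here gathers steps in which the same bonds change; in this step a carbon-carbon bond forms, a carbon-nitrogen single bond becomes a double bond, a carbon-carbon double bond becomes a single bond and a carbon-nitrogen double bond becomes a single bond; its fellow members are steps that start from one molecule, from a public data set, recomputed here. Membership goes by the changing bonds and by which of them share an atom, not by what else the molecule bears; the largest member has 10 non-hydrogen atoms.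

The reactant `C/[CH:6]=[N:3]/[C:8](N)=[C:2](C)C` is an open chain with the backbone C2, C8, N3, C6, and its two double bonds are C8-C2 and C6-N3, joined through the single bond C8-N3. C2 carries two methyl groups. C8 carries an amino group. N3 carries nothing beyond its two backbone neighbours. C6 carries one methyl group and one hydrogen. C2 and C6 are the two ends of the backbone, with no bond between them as drawn, and C2-C6 forms in this step. C8-C2 drops to a single bond, C8-N3 rises to a double bond and C6-N3 drops to a single bond. At the saddle point the reacting atoms form a ring of four atoms.

The product `C[CH:6]1[N:3]=[C:8](N)[C:2]1(C)C` is a four-membered ring closed by the new bond C2-C6. Its one double bond is C8-N3, with the amino group on C8, and C2 and C6 are now saturated ring carbons.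

The two barriers told here count from the minimum at the reactant end of the path; in this class one molecule passes through the saddle point; all at B3LYP-D3(BJ)/def2-SVP in the gas phase, the geometries and harmonic frequencies too. A barrier with zero-point energy is the electronic barrier plus the change in the energy that vibrations retain at absolute zero. With zero-point energy the barrier of this step reads 31.4 kcal/mol, in electronic energy 32.2 kcal/mol: they differ by the correction, -0.8 kcal/mol. -0.9 kcal/mol is the median correction over 190 of the class's steps, and -1.7 kcal/mol to -0.4 kcal/mol holds four in five of them; the step told here lies inside that range. On a further step of the class take 0.9 kcal/mol off the electronic barrier and keep a margin of 0.8 kcal/mol: that held in at least four of five counted steps. Here: 31.3 kcal/mol with the median correction, 31.4 kcal/mol by the calculation: 0.1 kcal/mol apart, inside the margin.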